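What happens to the acetyl group of this molecule, and what barrier does the calculation give for that change?

Take the groups on the reacting atoms from the drawing: `C/[N:9]=[C:8](C1CC1)/[CH:3]=[C:7](/C)[O:5][C:6](C)=O>>C[N:9](/[C:8](C1CC1)=[CH:3]\[C:7](C)=[O:5])[C:6](C)=O`. As drawn, from left to right, this step is a 1,5-shift of an acyl group from oxygen to nitrogen.

Let us walk along the reactant from the nitrogen end. N9 carries a methyl group and has a double bond to C8, so this end of the molecule is an imine. C8 carries a cyclopropyl group and has a single bond to C3. C3 carries one hydrogen and has a double bond to C7. C7 carries a methyl group and has a single bond to O5, so this end is an enol ester. O5 is bonded in turn to C6, the carbonyl carbon of an acetyl group: C6 has its own doubly bonded oxygen and a methyl group, and neither of those takes part in the change. Three carbons, C8, C3 and C7, link N9 to O5, and C6 stands on the oxygen end of that chain. The molecule is neutral, with no formal charge on any atom.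

Now the bonds. N9-C6 forms and O5-C6 breaks. Along the chain, C8-C3 rises to a double bond, C7-O5 rises to a double bond, N9-C8 drops to a single bond and C3-C7 drops to a single bond. The hydrogen on C3, the cyclopropyl group and the methyl groups on N9 and C7 stay where they are drawn. In the product, N9 bears the acetyl group, C8 and C3 are joined by the new carbon-carbon double bond, and O5 is the oxygen of a ketone at C7.

Geometries from B3LYP-D3(BJ)/def2-SVP; on them electronic energies in the gas phase, barriers from the reactant at its lowest located minimum. Between B3LYP-D3(BJ)/def2-SVP and ωB97M-V/def2-TZVP this step's barrier moves by +2.4 kcal/mol: from 4.9 kcal/mol to 7.3 kcal/mol. In its class, 96 steps computed alike, the same change comes to +2.3 kcal/mol in the median and to between +1.2 kcal/mol and +3.1 kcal/mol in eight of ten: this step lies inside that span. What to allow for on a next step of this class computed alike: 1.1 kcal/mol around the barrier at B3LYP-D3(BJ)/def2-SVP with the class's median added, as in eight of ten or more of these steps. On this step itself 4.9 kcal/mol with the median added gives 7.2 kcal/mol, 0.1 kcal/mol from the 7.3 kcal/mol at ωB97M-V/def2-TZVP: within that allowance; taken as it is, the barrier at B3LYP-D3(BJ)/def2-SVP misses that at ωB97M-V/def2-TZVP by 2.4 kcal/mol; this step is one of the 96 steps counted.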